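Let us put the drawing on the board: `[C@H]1(CC(=NC1)c1ccc(C)cc1)c1[c:4]c(c(Oc2ccccc2)cc1)OC[CH:5]=[CH2:8]>>c1cc([c:4]2[C@H:5](COc2c1Oc1ccccc1)[CH2:8])[C@H]1CN=C(c2ccc(cc2)C)C1`. We begin on the left, with C4. It is a carbon of the central benzene ring, it bears no hydrogen, and it carries the unpaired electron. One neighbour of C4 in that ring bears the nitrogen-containing five-membered ring. The other neighbour bears the allyloxy oxygen, and the next ring carbon along bears the phenoxy group. From that oxygen we count a methylene, then C5, which has one hydrogen, then C8, the terminal methylene of the double bond. On the right, C5 is bonded to C4, and C8 is a methylene end carrying the unpaired electron. In kind, the step is a five-membered ring closure by an aryl radical onto an allyl group. So C5-C4 forms, and C8-C5 becomes single. Nothing is drawn as breaking. What do we want to know about the saddle point? How long are these two bonds at the transition state? The calculation shows C5-C4 of length 2.32 Å at the transition state and C8-C5 measuring 1.35 Å at the saddle. For comparison, we can write up C8-C5 measuring 1.32 Å at the reactant end of the path. On the other side of the board go C8-C5 measuring 1.49 Å at the product end of the path and C5-C4 measuring 1.53 Å at the product end of the path. Now we turn to the energies: barriers count from the minimum at the start of the path, in gas-phase electronic energy. The neural network potential OrbMol v2 produced both geometries and energies. How high does the barrier lie? For this step, the computed answer is a barrier of 4.6 kcal/mol. And where does the step land? The last number on our board is a -30.4 kcal/mol reaction energy from start to end of the path. A single initial conformer underlies the barrier. The potential imitates ωB97M-V with def2-TZVPD.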